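How far does the barrier of this one saddle point differ from level to level of theory?

Let us begin with the drawing: `[CH:8]#[N+:2][S-:3].C[C:1]1=[CH:9]CCCC1=O>>C[C@@:1]12C(=O)CCC[C@@H:9]1[S:3][N:2]=[CH:8]2`. In the six-membered ring on the left, C1 carries a methyl group and stands beside the ketone carbonyl carbon, while C9, its partner in the double bond, carries one hydrogen and a ring methylene. In the small molecule, C8 carries one hydrogen and a triple bond to N2. N2 has the formal plus charge, and S3, at the other end, has the formal minus charge. Two bonds form: C8-C1 and S3-C9. C1-C9 drops to a single bond. C8-N2, drawn triple on the left, is drawn double on the right. Counting around C1, C8, N2, S3 and C9 gives a new five-membered ring, fused to the six-membered ring at C1-C9, with the methyl group still on C1. The step drawn here, read from left to right, is a 1,3-dipolar cycloaddition of a nitrile sulfide to an alkene.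

Now to your question. The saddle point and the minima on both sides were optimised at B3LYP-D3(BJ)/def2-SVP, and every other level here is a single point on those geometries. Three things are open. What does going to each other level do to the barrier? How high is the barrier at each level? And what does the reaction energy come to at each? One convention to keep in mind: what follows is electronic energy at B3LYP-D3(BJ)/def2-SVP in the gas phase wherever nothing else is named, with each barrier counted from the separated molecules.

Begin with the case where only the basis set changes. In electronic energy in the gas phase, the change from B3LYP-D3(BJ)/def2-SVP to B3LYP-D3(BJ)/def2-TZVP//B3LYP-D3(BJ)/def2-SVP raises the barrier, counted from the separated molecules, by 2.4 kcal/mol. The next two levels carry other functionals on that same basis set. Take the first of them: in electronic energy in the gas phase, the change from B3LYP-D3(BJ)/def2-SVP to M06-2X/def2-TZVP//B3LYP-D3(BJ)/def2-SVP raises the barrier, counted from the separated molecules, by 5.2 kcal/mol. Now the second: in electronic energy in the gas phase, the change from B3LYP-D3(BJ)/def2-SVP to PBE0-D3(BJ)/def2-TZVP//B3LYP-D3(BJ)/def2-SVP moves the barrier, counted from the separated molecules, by 1.0 kcal/mol, which counts as about the same. Two levels remain, and they share a fourth functional and differ in basis set. For the first of this pair, in electronic energy in the gas phase, the change from B3LYP-D3(BJ)/def2-SVP to ωB97X-D/6-311+G(d,p)//B3LYP-D3(BJ)/def2-SVP raises the barrier, counted from the separated molecules, by 5.2 kcal/mol. For the second, in electronic energy in the gas phase, the change from B3LYP-D3(BJ)/def2-SVP to ωB97X-D/def2-TZVP//B3LYP-D3(BJ)/def2-SVP raises the barrier, counted from the separated molecules, by 6.6 kcal/mol.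

Those were the shifts; now for the barriers themselves, in the same order of levels, opening with the geometry's own. The barrier in electronic energy above the separated molecules in the gas phase, always with the saddle point and the minima on both sides as optimised at B3LYP-D3(BJ)/def2-SVP, comes to 2.1 kcal/mol at B3LYP-D3(BJ)/def2-SVP, 4.5 kcal/mol at B3LYP-D3(BJ)/def2-TZVP, 7.3 kcal/mol at M06-2X/def2-TZVP, 3.1 kcal/mol at PBE0-D3(BJ)/def2-TZVP, 7.3 kcal/mol at ωB97X-D/6-311+G(d,p) and 8.7 kcal/mol at ωB97X-D/def2-TZVP.

The other end of the path is the product, and the open question there is how much energy separates it from the two reactants. The step has a -39.5 kcal/mol reaction energy in electronic energy between the separate, relaxed molecules of the two sides at B3LYP-D3(BJ)/def2-SVP in the gas phase. Beside it stands a -36.6 kcal/mol reaction energy in electronic energy between the separate, relaxed molecules of the two sides at B3LYP-D3(BJ)/def2-TZVP//B3LYP-D3(BJ)/def2-SVP in the gas phase. Then come a -41.9 kcal/mol reaction energy in electronic energy between the separate, relaxed molecules of the two sides at M06-2X/def2-TZVP//B3LYP-D3(BJ)/def2-SVP in the gas phase and a -47.2 kcal/mol reaction energy in electronic energy between the separate, relaxed molecules of the two sides at PBE0-D3(BJ)/def2-TZVP//B3LYP-D3(BJ)/def2-SVP in the gas phase. Closing the sequence are a -44.5 kcal/mol reaction energy in electronic energy between the separate, relaxed molecules of the two sides at ωB97X-D/6-311+G(d,p)//B3LYP-D3(BJ)/def2-SVP in the gas phase and a -43.7 kcal/mol reaction energy in electronic energy between the separate, relaxed molecules of the two sides at ωB97X-D/def2-TZVP//B3LYP-D3(BJ)/def2-SVP in the gas phase.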